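Look at this step with me: `COC(=O)[CH:9]=[N+:7]=[N-:3].c1coc([C:4]#[CH:1])c1>>COC(=O)[C@@H:9]1[N:7]=[N:3][CH:1]=[C:4]1c1ccco1`. Seeing only these structures, the forecaster pictured one event in which both ends of a three-atom unit join a two-atom unit. The step drawn here, read from left to right, is a 1,3-dipolar cycloaddition of a diazo compound to an alkyne. Partner A is `COC(=O)[CH:9]=[N+:7]=[N-:3]`, which bears N3, N7 and C9, and partner B is `[CH:1]#[C:4]c1ccco1`, which bears C1 and C4.

Now read the drawing with care. C9 carries the ester group, N7 is the central nitrogen and N3 the terminal one. On the other molecule, C4 carries the furan ring and C1 carries the hydrogen. Two bonds form, C9-C4 and N3-C1, and the product ring holds C9, N7, N3, C1 and C4, five atoms in all. C9-N7 drops to a single bond, and C4-C1 goes from the triple bond of partner B to the double bond of the ring.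

Which ends should pair up, and how evenly? The forecaster reasoned that the ester group would make the dipole electron-poor. It reasoned that the filled orbital of the alkyne and the empty orbital of the dipole should therefore decide matters. The forecaster reasoned that the furan ring would push electron density toward C1 and that C4 would be the electrophilic end of the alkyne. C9 was expected to be the nucleophilic end of the dipole and N3 its electrophilic end. The forecaster concluded that this polarised match should leave C9-C4 clearly shorter than N3-C1 at the transition state, because the diazo carbon should be the softer end.

And the energy? The forecaster thought that conjugation through the carbonyl should keep the barrier down. How far along the path should the transition state lie? The forecaster reasoned that the step would be strongly exothermic and that its transition state should come early. Both forming bonds were expected to be still long at that point.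

Now turn to the calculation. Along the path the bonds change in one stage. The saddle point on that path has a single imaginary frequency of 483i cm-1. Of the stretching of the two forming bonds in the imaginary mode, C9-C4 makes up 56%.

What about the distances you care about? For the carbon-carbon contact, the optimised structure has a C9-C4 distance of 2.26 Å at the transition state. The forecast of 2.25 Å for C9-C4 turned out 0.01 Å too short, which counts as a hit. For the nitrogen-carbon contact, the same structure has an N3-C1 distance of 2.17 Å. The forecast of 2.55 Å for N3-C1 turned out 0.38 Å too long. The guess that C9-C4 would be clearly shorter than N3-C1 at the transition state did not hold. The closed ring then has a C9-C4 distance of 1.50 Å at the product end of the path and an N3-C1 distance of 1.41 Å.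

How far have the bonds come at the saddle point? By bond order is meant the Wiberg bond order in the IAO basis, by charge the IAO charge, at B3LYP-D3(BJ)/def2-SVP. The new bonds appear with C9-C4 with a bond order of 0.29 at the transition state and N3-C1 with a bond order of 0.33. Among the bonds of the two partners, the computed structure has C9-N7 with a bond order of 1.26, C4-C1 with a bond order of 2.43 and N7-N3 with a bond order of 2.30. The two forming bonds have made 29% of their change in bond order on average. The blind forecast that the transition state would be early holds: the transition state is early.

That leaves the energy. The setting, unless another is named: enthalpy, ωB97M-V/def2-TZVP//B3LYP-D3(BJ)/def2-SVP, the gas phase, with a barrier measured from the complex of the two partners. For the step as a whole, the calculation gives a reaction energy that comes to -42.3 kcal/mol in enthalpy between the minima at the two ends of the path at ωB97M-V/def2-TZVP//B3LYP-D3(BJ)/def2-SVP in the gas phase. How high is the climb on the way there? It comes out as a barrier that comes to 23.0 kcal/mol in enthalpy above the complex of the two partners at ωB97M-V/def2-TZVP//B3LYP-D3(BJ)/def2-SVP in the gas phase. The blind forecast of 17.0 kcal/mol for the barrier in enthalpy above the complex of the two partners at ωB97M-V/def2-TZVP//B3LYP-D3(BJ)/def2-SVP in the gas phase turned out 6.0 kcal/mol too low.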